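`CC(C)/[N:2]=[C:7](\C)[N-:3][N+:4]#[C:5]C1CC1`

An isopropyl group sits on N2, a methyl group on C7 and a cyclopropyl group on C5, so each of the three carbon or nitrogen centres that carry the new ring's outer edge bears a substituent. The reaction as drawn is `CC(C)/[N:2]=[C:7](\C)[N-:3][N+:4]#[C:5]C1CC1>>CC(C)[n:2]1[c:7](C)[n:3][n:4][c:5]1C1CC1`. In the reactant, N2 is double-bonded to C7, C7 is joined to N3, which carries a negative formal charge, and N3 is joined to N4, which carries a positive formal charge and is triple-bonded to C5. The one bond drawn as new is C5-N2, and it closes a five-membered ring of N2, C7, N3, N4 and C5. The drawn product has no formal charges. In the same step, N3-C7 gains double-bond character, C7-N2 drops to a single bond and the N4-C5 triple bond drops to a double bond. As drawn, from left to right, this step is a ring closure of an N-imidoyl nitrile imine to a 4H-1,2,4-triazole.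

The saddle point and the minima on both sides were optimised at B3LYP-D3(BJ)/def2-SVP, and every other level named below is a single point on those geometries. How high is the barrier to this closure at each level? How far do the values differ from one level to the next? For what comes now, unless something else is named, an energy here is an electronic energy at B3LYP-D3(BJ)/def2-SVP in the gas phase and a barrier is counted from the reactant at its lowest located minimum.

The closure of C5-N2 costs a barrier of 3.9 kcal/mol at B3LYP-D3(BJ)/def2-SVP in the gas phase, in electronic energy, above the reactant at its lowest located minimum. The first of the single-point levels yields a barrier of 3.8 kcal/mol at M06-2X/6-31G(d)//B3LYP-D3(BJ)/def2-SVP in the gas phase, in electronic energy, above the reactant at its lowest located minimum. The second comes to a barrier of 3.9 kcal/mol at PBE0-D3(BJ)/def2-SVP//B3LYP-D3(BJ)/def2-SVP in the gas phase, in electronic energy, above the reactant at its lowest located minimum.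

What of the energy between the open reactant and the closed ring? The geometry's own level assigns the step a -55.7 kcal/mol reaction energy at B3LYP-D3(BJ)/def2-SVP in the gas phase, in electronic energy, between the reactant and the product, each at its lowest located minimum. The first single-point level assigns it a -62.8 kcal/mol reaction energy at M06-2X/6-31G(d)//B3LYP-D3(BJ)/def2-SVP in the gas phase, in electronic energy, between the reactant and the product, each at its lowest located minimum. The second assigns it a -61.6 kcal/mol reaction energy at PBE0-D3(BJ)/def2-SVP//B3LYP-D3(BJ)/def2-SVP in the gas phase, in electronic energy, between the reactant and the product, each at its lowest located minimum.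

Now the barrier alone, with each single-point level set against the level of the geometry. Going from B3LYP-D3(BJ)/def2-SVP to M06-2X/6-31G(d)//B3LYP-D3(BJ)/def2-SVP, in electronic energy in the gas phase, moves the barrier, counted from the reactant at its lowest located minimum, by 0.1 kcal/mol: the two values count as about the same. For the remaining level, going from B3LYP-D3(BJ)/def2-SVP to PBE0-D3(BJ)/def2-SVP//B3LYP-D3(BJ)/def2-SVP, in electronic energy in the gas phase, moves the barrier, counted from the reactant at its lowest located minimum, by 0.0 kcal/mol: the two values count as about the same.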